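In the diene `CC/[CH:1]=[CH:2]/[CH:9]=[CH2:3]` an ethyl group sits on C1, C3 is a methylene end, and the inner carbons C2 and C9 carry only hydrogen. In the alkene `O=C[C:4](Cl)=[CH2:7]` C4 bears a chlorine and a formyl group, and C7 is a methylene end. The step as drawn is `CC/[CH:1]=[CH:2]/[CH:9]=[CH2:3].O=C[C:4](Cl)=[CH2:7]>>CC[C@H:1]1[CH:2]=[CH:9][CH2:3][C@@:4](Cl)(C=O)[CH2:7]1`.

Which bonds change? The new bonds C3-C4 and C1-C7 form, and a six-membered ring closes. C1-C2, C3-C9 and C4-C7 each drop to a single bond, and C2-C9 rises to a double bond. The step drawn here, read from left to right, is a Diels-Alder reaction.

What should the energies look like from these structures alone? The forecaster reasoned that the formyl group should make the alkene a good partner for the diene. The forecaster thought that the ethyl group and the chlorine should push the barrier up, since C4 would become a quaternary centre. The forecaster expected a strongly negative reaction energy, since pi bonds would give way to sigma bonds. The forecaster judged that the quaternary centre would make that energy smaller in magnitude than for unsubstituted partners.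

How high is the climb? Unless something else is named, barriers are counted from the separated molecules and given in electronic energy, in the gas phase, at ωB97M-V/def2-TZVP//B3LYP-D3(BJ)/def2-SVP. The calculation arrives at a 15.4 kcal/mol barrier above the separated molecules, in electronic energy at ωB97M-V/def2-TZVP//B3LYP-D3(BJ)/def2-SVP in the gas phase. The blind forecast of 19.0 kcal/mol for the barrier in electronic energy above the separated molecules at ωB97M-V/def2-TZVP//B3LYP-D3(BJ)/def2-SVP in the gas phase proved 3.6 kcal/mol too high.

What happens to that figure as the kind of energy changes? Next comes a 17.2 kcal/mol barrier above the separated molecules, in electronic energy with zero-point energy at ωB97M-V/def2-TZVP//B3LYP-D3(BJ)/def2-SVP in the gas phase. Enthalpy gives a 16.5 kcal/mol barrier above the separated molecules, in enthalpy at ωB97M-V/def2-TZVP//B3LYP-D3(BJ)/def2-SVP in the gas phase. Free energy brings a 30.3 kcal/mol barrier above the separated molecules, in free energy (harmonic, 1 atm) at ωB97M-V/def2-TZVP//B3LYP-D3(BJ)/def2-SVP in the gas phase. The treatment of low modes after Grimme gives each vibration an entropy between that of a harmonic oscillator and that of a free rotor, closer to the rotor the softer the vibration, while zero-point energy and enthalpy stay harmonic. That treatment yields a 31.0 kcal/mol barrier above the separated molecules, in free energy (low modes after Grimme, 1 atm) at ωB97M-V/def2-TZVP//B3LYP-D3(BJ)/def2-SVP in the gas phase. Changing the standard state gives a 28.4 kcal/mol barrier above the separated molecules, in free energy (harmonic, 1 M) at ωB97M-V/def2-TZVP//B3LYP-D3(BJ)/def2-SVP in the gas phase. With the Grimme treatment the same change gives a 29.1 kcal/mol barrier above the separated molecules, in free energy (low modes after Grimme, 1 M) at ωB97M-V/def2-TZVP//B3LYP-D3(BJ)/def2-SVP in the gas phase.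

From where does the count start? Two partners offer two zeros: the separated molecules and the complex that they form. From the complex, the calculation has a 17.4 kcal/mol barrier above the complex of the two partners, in electronic energy at ωB97M-V/def2-TZVP//B3LYP-D3(BJ)/def2-SVP in the gas phase. Free energy from that zero comes to a 21.5 kcal/mol barrier above the complex of the two partners, in free energy (harmonic, 1 atm) at ωB97M-V/def2-TZVP//B3LYP-D3(BJ)/def2-SVP in the gas phase. With the Grimme treatment it comes to a 20.4 kcal/mol barrier above the complex of the two partners, in free energy (low modes after Grimme, 1 atm) at ωB97M-V/def2-TZVP//B3LYP-D3(BJ)/def2-SVP in the gas phase.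

How far apart do the two zeros lie? Counted from the complex of the two partners the barrier in electronic energy at B3LYP-D3(BJ)/def2-SVP in the gas phase is 3.7 kcal/mol higher than counted from the separated molecules. Keep basis-set superposition in mind: with a double-zeta basis, partners that sit close use each other's basis functions, so the complex and the saddle point both come out a few kcal/mol too low relative to the separated molecules.

Where does the step lead? The path ends with a -40.4 kcal/mol reaction energy between the minima at the two ends of the path, in electronic energy at ωB97M-V/def2-TZVP//B3LYP-D3(BJ)/def2-SVP in the gas phase. The calculation also has a -36.6 kcal/mol reaction energy between the minima at the two ends of the path, in electronic energy at B3LYP-D3(BJ)/def2-SVP in the gas phase. The two sides stand at a -47.3 kcal/mol reaction energy between the separate, relaxed molecules of the two sides, in electronic energy at ωB97M-V/def2-TZVP//B3LYP-D3(BJ)/def2-SVP in the gas phase. The blind forecast of -37.0 kcal/mol for the reaction energy in electronic energy between the separate, relaxed molecules of the two sides at ωB97M-V/def2-TZVP//B3LYP-D3(BJ)/def2-SVP in the gas phase proved 10.3 kcal/mol too high.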